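`CC[c:7]1o[cH:8][cH:2][cH:6]1.C/[CH:5]=[CH:9]/C=O`

Let us start with the bonds. Two new bonds form: C7-C5 and C8-C9. C7 and C8 are the two ring carbons next to the oxygen in the furan `CCc1ccco1`, with labels `CC[c:7]1o[cH:8][cH:2][cH:6]1`; C7 carries the ethyl group and C8 a hydrogen. C5 and C9 are the two alkene carbons of `C/C=C/C=O`, with labels `C/[CH:5]=[CH:9]/C=O`; C5 carries the methyl group and C9 the aldehyde group. Inside the furan, C7-C6 drops to a single bond and C2-C8 drops to a single bond, while C6-C2 rises to a double bond. In the enal, C5-C9 drops to a single bond. What comes out is the oxygen-bridged bicycle `CC[C@]12C=C[C@H](O1)[C@H](C=O)[C@H]2C`.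

At the saddle point the reacting atoms C7, C6, C2, C8, C9 and C5 form a ring of six atoms, and the approach we have on the board is the exo one, with the enal s-cis. The saddle point and the minima on both sides of it are optimised at B3LYP-D3(BJ)/def2-SVP in the gas phase; each of the remaining levels is a single point on those geometries.

Now we need a convention for the energies: unless something else is named, an energy here is an electronic energy at B3LYP-D3(BJ)/def2-SVP in the gas phase, and a barrier is counted from the separated molecules.

How far does the barrier of this one step depend on the level we name with it? Which way does each change of level take it, and by how much? We go through the levels by their names, and we take the shifts before the barriers.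

We begin by keeping the basis set: set against B3LYP-D3(BJ)/def2-SVP, B3LYP/def2-SVP//B3LYP-D3(BJ)/def2-SVP raises the barrier, counted from the separated molecules, by 10.5 kcal/mol, both in electronic energy in the gas phase. Next we change only the basis set: set against B3LYP-D3(BJ)/def2-SVP, B3LYP-D3(BJ)/6-31G(d)//B3LYP-D3(BJ)/def2-SVP moves the barrier, counted from the separated molecules, by 0.4 kcal/mol, which counts as about the same, both in electronic energy in the gas phase. Then come the three levels that differ from the geometry's own in both parts of their names. For the one we write third on the board, set against B3LYP-D3(BJ)/def2-SVP, M06-2X/6-311+G(d,p)//B3LYP-D3(BJ)/def2-SVP raises the barrier, counted from the separated molecules, by 1.6 kcal/mol, both in electronic energy in the gas phase. For the fourth, set against B3LYP-D3(BJ)/def2-SVP, PBE0-D3(BJ)/def2-TZVP//B3LYP-D3(BJ)/def2-SVP moves the barrier, counted from the separated molecules, by 0.3 kcal/mol, which counts as about the same, both in electronic energy in the gas phase. For the fifth, set against B3LYP-D3(BJ)/def2-SVP, ωB97X-D/6-311+G(d,p)//B3LYP-D3(BJ)/def2-SVP raises the barrier, counted from the separated molecules, by 3.6 kcal/mol, both in electronic energy in the gas phase.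

With the shifts on the board, how high does the barrier itself stand at each level? We write the values in one line: with the saddle point and the minima on both sides kept as optimised at B3LYP-D3(BJ)/def2-SVP, the barrier in electronic energy above the separated molecules in the gas phase comes to 17.3 kcal/mol at B3LYP-D3(BJ)/def2-SVP, 27.8 kcal/mol at B3LYP/def2-SVP, 16.9 kcal/mol at B3LYP-D3(BJ)/6-31G(d), 18.9 kcal/mol at M06-2X/6-311+G(d,p), 17.1 kcal/mol at PBE0-D3(BJ)/def2-TZVP and 21.0 kcal/mol at ωB97X-D/6-311+G(d,p).

And where does the bicycle lie relative to the furan and the enal? At the geometry's own level the calculation gives a reaction energy of -5.5 kcal/mol in electronic energy between the separate, relaxed molecules of the two sides at B3LYP-D3(BJ)/def2-SVP in the gas phase. Beside it we write a reaction energy of 4.6 kcal/mol in electronic energy between the separate, relaxed molecules of the two sides at B3LYP/def2-SVP//B3LYP-D3(BJ)/def2-SVP in the gas phase. The other basis set yields a reaction energy of -7.0 kcal/mol in electronic energy between the separate, relaxed molecules of the two sides at B3LYP-D3(BJ)/6-31G(d)//B3LYP-D3(BJ)/def2-SVP in the gas phase. Third in our order we find a reaction energy of -9.8 kcal/mol in electronic energy between the separate, relaxed molecules of the two sides at M06-2X/6-311+G(d,p)//B3LYP-D3(BJ)/def2-SVP in the gas phase. Then we have a reaction energy of -10.6 kcal/mol in electronic energy between the separate, relaxed molecules of the two sides at PBE0-D3(BJ)/def2-TZVP//B3LYP-D3(BJ)/def2-SVP in the gas phase. The line closes with a reaction energy of -10.4 kcal/mol in electronic energy between the separate, relaxed molecules of the two sides at ωB97X-D/6-311+G(d,p)//B3LYP-D3(BJ)/def2-SVP in the gas phase.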